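Which groups sit on the atoms that will react? In `Clc1ccc(/[CH:4]=[S+:8]/[O-:7])cc1` the carbon C4 carries one hydrogen and a para-chlorophenyl group, and a double bond ties it to S8, which in turn carries O7. Sulfur bears the formal positive charge and oxygen the formal negative one, and nothing is attached to O7 beyond S8. In `c1cc([C:9]#[CH:6])co1` a triple bond joins C6, which carries one hydrogen, to C9, which carries a furan ring through that ring's third position.

Which bonds can form? C4 and O7 are the two ends that can reach the alkyne, and the alkyne has two carbons to offer, so two pairings exist. In the substituted carbon at oxygen path, `Clc1ccc(/[CH:4]=[S+:8]/[O-:7])cc1.c1cc([C:9]#[CH:6])co1>>Clc1ccc([C@@H:4]2[S:8][O:7][C:9](c3ccoc3)=[CH:6]2)cc1`, C4-C6 and O7-C9 form. In the substituted carbon at carbon path, `Clc1ccc(/[CH:4]=[S+:8]/[O-:7])cc1.c1cc([C:9]#[CH:6])co1>>Clc1ccc([C@@H:4]2[S:8][O:7][CH:6]=[C:9]2c2ccoc2)cc1`, C4-C9 and O7-C6 form. Each path closes a ring of five atoms, with C4, S8 and O7 in a row and the two alkyne carbons completing it: `Clc1ccc([C@H:4]2[CH:6]=[C:9](c3ccoc3)[O:7][S:8]2)cc1` on the one side, `Clc1ccc([C@@H:4]2[S:8][O:7][CH:6]=[C:9]2c2ccoc2)cc1` on the other. The furan ring stands on the ring carbon bonded to O7 in the substituted carbon at oxygen product and on the ring carbon bonded to C4 in the other. In both products, C4-S8 is drawn as a single bond and C6-C9 as a double bond.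

Which pairing should need the lower barrier? The forecaster reasoned that joining C4 to C9 would bring the aryl group and the furan ring close to each other. The forecaster reasoned that joining C4 to C6 would avoid this, since O7 carries nothing and could reach C9 unhindered. The forecaster argued that a bond from C4 to C6 would leave partial positive or radical character on C9, where the furan ring could delocalize it. The forecaster reasoned that a bond from C4 to C9 would leave that character on C6 with nothing to stabilize it. The forecaster expected that the substituted carbon at oxygen path would have the lower barrier, and that the gap would be clear.

The level is ωB97M-V/def2-TZVP//B3LYP-D3(BJ)/def2-SVP in the gas phase and the energies are given in electronic energy, unless something else is named; a barrier is counted from the separated molecules. The blind forecast that the substituted carbon at oxygen path would have the lower barrier holds: the barrier in electronic energy above the separated molecules at ωB97M-V/def2-TZVP//B3LYP-D3(BJ)/def2-SVP in the gas phase on the substituted carbon at carbon path, 20.1 kcal/mol, is higher than that on the substituted carbon at oxygen path, 18.2 kcal/mol. On the size of the gap, the blind forecast of 3.0 kcal/mol for the gap by which the substituted carbon at oxygen path would lie below the other, both barriers taken in electronic energy above the separated molecules at ωB97M-V/def2-TZVP//B3LYP-D3(BJ)/def2-SVP in the gas phase, came out 1.1 kcal/mol too large, which counts as a hit.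

In the calculation, the barrier in electronic energy above the separated molecules at ωB97M-V/def2-TZVP//B3LYP-D3(BJ)/def2-SVP in the gas phase of the substituted carbon at oxygen path lies 1.9 kcal/mol below that of the substituted carbon at carbon path. The substituted carbon at oxygen path is favoured over the substituted carbon at carbon path, of the paths computed.

What do the two transition states look like? The bond orders are of Wiberg's kind, in the IAO basis, at B3LYP-D3(BJ)/def2-SVP. The optimised structure has lengths of 2.07 Å for C4-C6 and 2.36 Å for O7-C9 at the transition state of the substituted carbon at oxygen path. C4-C6 has made 41% of its change in bond order, and O7-C9 has made 21% of its change in bond order. At the transition state of the substituted carbon at oxygen path, O7-C9 is less advanced than C4-C6.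

The rival saddle point has lengths of 2.43 Å for C4-C9 and 1.93 Å for O7-C6 at the transition state of the substituted carbon at carbon path. C4-C9 has made 24% of its change in bond order, and O7-C6 has made 37% of its change in bond order. Along the reaction coordinate, the transition state is early in both paths.

What of the two barriers at the level of the geometries? The barrier in electronic energy above the separated molecules at B3LYP-D3(BJ)/def2-SVP in the gas phase on the substituted carbon at carbon path, 8.2 kcal/mol, and that on the substituted carbon at oxygen path, 8.7 kcal/mol, are about the same.

And the two ring products? The reaction energy in electronic energy between the separate, relaxed molecules of the two sides at ωB97M-V/def2-TZVP//B3LYP-D3(BJ)/def2-SVP in the gas phase on the substituted carbon at oxygen path, -53.8 kcal/mol, is lower than that on the substituted carbon at carbon path, -52.4 kcal/mol.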